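The bonds to make in `[CH:9]#[N+:6][S-:2].C[C:8](C)=[CH:4]c1ccccc1F>>C[C:8]1(C)[CH:9]=[N:6][S:2][C@@H:4]1c1ccccc1F` are C9-C8 and S2-C4. Those are the only two forming, and the drawing has none breaking outright. C8-C4 drops to a single bond, and C9-N6 is drawn triple on the left and double on the right.

Reading the left-hand molecule: three heavy atoms in a row, C9, N6 and S2, with the plus charge on N6, the minus charge on S2 and one hydrogen on C9. Reading the right-hand molecule: the alkene carbons are C8, which carries two methyl groups, and C4, which carries one hydrogen and the fluorophenyl ring. C9 therefore ends up on the dimethyl carbon, and S2 on the carbon with the aryl ring. The product ring runs C8, C9, N6, S2, C4, so five atoms, and the drawn charges are gone.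

The step drawn here, read from left to right, is a 1,3-dipolar cycloaddition of a nitrile sulfide to an alkene.

The saddle point and the minima on both sides were optimised at B3LYP-D3(BJ)/def2-SVP in gas phase, and every other level here is a single point on those geometries. Open questions for later me: how high is the barrier at the geometry's own level, what does each other level do to that number, and what does the reaction energy come to at each one?

Convention for these notes: energies are given in electronic energy at B3LYP-D3(BJ)/def2-SVP in the gas phase, unless something else is named, and a barrier is counted from the separated molecules.

Shifts come first, taking the two other levels on the same basis set and then the two on other basis sets. Starting with the same functional name, in electronic energy in the gas phase, the change from B3LYP-D3(BJ)/def2-SVP to B3LYP/def2-SVP//B3LYP-D3(BJ)/def2-SVP raises the barrier, counted from the separated molecules, by 9.3 kcal/mol. Staying on that basis set with another functional, in electronic energy in the gas phase, the change from B3LYP-D3(BJ)/def2-SVP to PBE0-D3(BJ)/def2-SVP//B3LYP-D3(BJ)/def2-SVP moves the barrier, counted from the separated molecules, by 0.1 kcal/mol, which counts as about the same. Now the basis set changes too: in electronic energy in the gas phase, the change from B3LYP-D3(BJ)/def2-SVP to M06-2X/6-31G(d)//B3LYP-D3(BJ)/def2-SVP raises the barrier, counted from the separated molecules, by 5.0 kcal/mol. The last level on my list has yet another basis set, and in electronic energy in the gas phase, the change from B3LYP-D3(BJ)/def2-SVP to ωB97X-D/6-311+G(d,p)//B3LYP-D3(BJ)/def2-SVP raises the barrier, counted from the separated molecules, by 5.9 kcal/mol.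

Now the barriers themselves, in that same order of levels. For the geometry's own level, the calculation gives a barrier of 6.1 kcal/mol in electronic energy above the separated molecules at B3LYP-D3(BJ)/def2-SVP in the gas phase. Next on the list stands a barrier of 15.3 kcal/mol in electronic energy above the separated molecules at B3LYP/def2-SVP//B3LYP-D3(BJ)/def2-SVP in the gas phase. The other level on that basis set yields a barrier of 6.0 kcal/mol in electronic energy above the separated molecules at PBE0-D3(BJ)/def2-SVP//B3LYP-D3(BJ)/def2-SVP in the gas phase. Then comes a barrier of 11.1 kcal/mol in electronic energy above the separated molecules at M06-2X/6-31G(d)//B3LYP-D3(BJ)/def2-SVP in the gas phase. The list closes with a barrier of 12.0 kcal/mol in electronic energy above the separated molecules at ωB97X-D/6-311+G(d,p)//B3LYP-D3(BJ)/def2-SVP in the gas phase.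

Reaction energies get their own paragraph, same order again, and a minus sign puts the product under the separated molecules. The geometry's own level has a reaction energy of -44.1 kcal/mol in electronic energy between the separate, relaxed molecules of the two sides at B3LYP-D3(BJ)/def2-SVP in the gas phase. Second comes a reaction energy of -33.7 kcal/mol in electronic energy between the separate, relaxed molecules of the two sides at B3LYP/def2-SVP//B3LYP-D3(BJ)/def2-SVP in the gas phase. Third, I note a reaction energy of -53.0 kcal/mol in electronic energy between the separate, relaxed molecules of the two sides at PBE0-D3(BJ)/def2-SVP//B3LYP-D3(BJ)/def2-SVP in the gas phase. Fourth stands a reaction energy of -49.4 kcal/mol in electronic energy between the separate, relaxed molecules of the two sides at M06-2X/6-31G(d)//B3LYP-D3(BJ)/def2-SVP in the gas phase. Fifth and final entry: a reaction energy of -48.9 kcal/mol in electronic energy between the separate, relaxed molecules of the two sides at ωB97X-D/6-311+G(d,p)//B3LYP-D3(BJ)/def2-SVP in the gas phase.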